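`Cl[C:7]#[N+:8][N-:2]c1ccccc1.c1cc([C:6]#[CH:1])co1`

I need two new bonds, C7-C6 and N2-C1, in `Cl[C:7]#[N+:8][N-:2]c1ccccc1.c1cc([C:6]#[CH:1])co1>>Cl[c:7]1[n:8][n:2](-c2ccccc2)[cH:1][c:6]1-c1ccoc1`. I read the left side. C7 carries the chlorine and is drawn triple to N8. N8 is joined to N2, and N2 bears the phenyl group. On the other molecule, C6 bears the furan ring and is drawn triple to C1, the terminal carbon. Now the right side. C7-N8 and C6-C1 are ring bonds there, and so is N8-N2. The chlorine stays on C7, the phenyl group on N2 and the furan ring on C6. C7, N8, N2, C1 and C6 make up the new ring. As drawn, from left to right, this step is a 1,3-dipolar cycloaddition of a nitrile imine to an alkyne.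

I fix the geometries next. The saddle point and the minima on both sides were optimised at B3LYP-D3(BJ)/def2-SVP. At that saddle point the reacting atoms C7, N8, N2, C1 and C6 form a ring. Every other level here is a single point on those geometries. So I have three questions. How high is the barrier at each level? What is the reaction energy at each level? And how far does each number sit from the one at the geometry's own level?

From here on, read every energy as electronic energy at B3LYP-D3(BJ)/def2-SVP in the gas phase unless the sentence names something else, and every barrier as measured from the separated molecules. I begin at the geometry's own level, where the calculation finds a barrier of 2.4 kcal/mol in electronic energy above the separated molecules at B3LYP-D3(BJ)/def2-SVP in the gas phase. That is my reference.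

The next single point yields a barrier of 1.1 kcal/mol in electronic energy above the separated molecules at B3LYP-D3(BJ)/6-31G(d)//B3LYP-D3(BJ)/def2-SVP in the gas phase. Counted from the complex, the picture is a barrier of 5.7 kcal/mol in electronic energy above the complex of the two partners at B3LYP-D3(BJ)/6-31G(d)//B3LYP-D3(BJ)/def2-SVP in the gas phase. One caution: in a basis of this size each partner borrows the other's basis functions once the two are close, which lowers the complex and the transition state by a few kcal/mol against the separated molecules (basis-set superposition). I note that for those two numbers and move on to the next basis set.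

Here the calculation arrives at a barrier of 4.8 kcal/mol in electronic energy above the separated molecules at B3LYP-D3(BJ)/def2-TZVP//B3LYP-D3(BJ)/def2-SVP in the gas phase. Now I change the functional and start again with the basis set I used before, which brings a barrier of 4.7 kcal/mol in electronic energy above the separated molecules at M06-2X/6-31G(d)//B3LYP-D3(BJ)/def2-SVP in the gas phase. The same functional on the next basis set carries a barrier of 8.0 kcal/mol in electronic energy above the separated molecules at M06-2X/def2-TZVP//B3LYP-D3(BJ)/def2-SVP in the gas phase. The last level in my list has a barrier of 6.1 kcal/mol in electronic energy above the separated molecules at ωB97M-V/def2-TZVP//B3LYP-D3(BJ)/def2-SVP in the gas phase.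

Now the other end of the path, the product against the two starting molecules. I take the same order. The step has a reaction energy in electronic energy between the separate, relaxed molecules of the two sides at B3LYP-D3(BJ)/def2-SVP in the gas phase that comes to -113.4 kcal/mol. Next stands a reaction energy in electronic energy between the separate, relaxed molecules of the two sides at B3LYP-D3(BJ)/6-31G(d)//B3LYP-D3(BJ)/def2-SVP in the gas phase that comes to -113.9 kcal/mol. Then I have a reaction energy in electronic energy between the separate, relaxed molecules of the two sides at B3LYP-D3(BJ)/def2-TZVP//B3LYP-D3(BJ)/def2-SVP in the gas phase that comes to -105.0 kcal/mol. The second functional brings a reaction energy in electronic energy between the separate, relaxed molecules of the two sides at M06-2X/6-31G(d)//B3LYP-D3(BJ)/def2-SVP in the gas phase that comes to -120.1 kcal/mol. On its next basis set I read a reaction energy in electronic energy between the separate, relaxed molecules of the two sides at M06-2X/def2-TZVP//B3LYP-D3(BJ)/def2-SVP in the gas phase that comes to -112.2 kcal/mol. The last level has a reaction energy in electronic energy between the separate, relaxed molecules of the two sides at ωB97M-V/def2-TZVP//B3LYP-D3(BJ)/def2-SVP in the gas phase that comes to -116.3 kcal/mol.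

Now I set each barrier against the reference, one level at a time. I begin with the same functional: going from B3LYP-D3(BJ)/def2-SVP to B3LYP-D3(BJ)/6-31G(d)//B3LYP-D3(BJ)/def2-SVP, in electronic energy in the gas phase, lowers the barrier, counted from the separated molecules, by 1.3 kcal/mol. Then, going from B3LYP-D3(BJ)/def2-SVP to B3LYP-D3(BJ)/def2-TZVP//B3LYP-D3(BJ)/def2-SVP, in electronic energy in the gas phase, raises the barrier, counted from the separated molecules, by 2.4 kcal/mol. I turn to the second functional. Here, going from B3LYP-D3(BJ)/def2-SVP to M06-2X/6-31G(d)//B3LYP-D3(BJ)/def2-SVP, in electronic energy in the gas phase, raises the barrier, counted from the separated molecules, by 2.3 kcal/mol. Its other basis set comes next: going from B3LYP-D3(BJ)/def2-SVP to M06-2X/def2-TZVP//B3LYP-D3(BJ)/def2-SVP, in electronic energy in the gas phase, raises the barrier, counted from the separated molecules, by 5.6 kcal/mol. One level remains, and going from B3LYP-D3(BJ)/def2-SVP to ωB97M-V/def2-TZVP//B3LYP-D3(BJ)/def2-SVP, in electronic energy in the gas phase, raises the barrier, counted from the separated molecules, by 3.7 kcal/mol.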